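`C/[N:9]=[N+:2](\C)[N-:1]C1CC1.Cl[C:8]#[CH:4]>>C[N:9]1[N:2](C)[N:1](C2CC2)[C:8](Cl)=[CH:4]1`

`C/[N:9]=[N+:2](\C)[N-:1]C1CC1.FC(F)(F)[C:8]#[CH:4]>>C[N:9]1[N:2](C)[N:1](C2CC2)[C:8](C(F)(F)F)=[CH:4]1`

Taken from left to right as drawn, the one reaction is a 1,3-dipolar cycloaddition of an azimine to an alkyne and so is the other.

The chloro member and the trifluoromethyl member start from one and the same azimine, `C/[N:9]=[N+:2](\C)[N-:1]C1CC1`, a chain of three nitrogen atoms in which N9 and N2 each carry a methyl group and N1 carries a cyclopropyl ring. N2 bears a formal positive charge and N1 a formal negative charge. Beside the azimine, the left-hand side of the chloro member holds the terminal alkyne `[CH:4]#[C:8]Cl`, and that of the trifluoromethyl member holds the terminal alkyne `[CH:4]#[C:8]C(F)(F)F`. In each alkyne, C4 bears the hydrogen and C4-C8 is the triple bond. The right-hand side is a single neutral molecule, `C[N:9]1[CH:4]=[C:8](Cl)[N:1](C2CC2)[N:2]1C` for the chloro member and `C[N:9]1[CH:4]=[C:8](C(F)(F)F)[N:1](C2CC2)[N:2]1C` for the trifluoromethyl member. Each of these contains a five-membered ring. For both members, two bonds form: N9-C4 and N1-C8. N9-N2 drops to a single bond, and C4-C8 drops to a double bond. The one group that is changed is the substituent on C8: a chlorine atom in the chloro member, a trifluoromethyl group in the trifluoromethyl member. It stands directly on C8 on both sides, on an atom whose bonds change, and it is joined through C8 to C4 and N1 on the right-hand side.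

The four reaction energies are electronic energies, computed for the gas phase; the structures of reactants and products were optimised once, at B3LYP-D3(BJ)/def2-SVP, and both levels use them; a difference of 1.0 kcal/mol or less is too close to call; above that, the lower reaction energy is the more negative or less positive one; either member's reaction energy is a difference between the separate, relaxed molecules of the two sides: right-hand side less left-hand side.

The chloro member has a reaction energy of -61.2 kcal/mol at B3LYP-D3(BJ)/def2-SVP, the trifluoromethyl member one of -75.7 kcal/mol: the trifluoromethyl member is lower in reaction energy by 14.5 kcal/mol.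

Taken at ωB97M-V/def2-TZVP, the reaction energy is -61.5 kcal/mol in the chloro member's case and -74.5 kcal/mol in the trifluoromethyl member's, so that the trifluoromethyl member lies 13.0 kcal/mol lower.

Subtracting the chloro member's reaction energy from the trifluoromethyl member's gives the energy of a formal exchange: the trifluoromethyl member's reaction forwards, the chloro member's backwards.

Putting ωB97M-V/def2-TZVP in place of B3LYP-D3(BJ)/def2-SVP shifts the chloro member's reaction energy by -0.3 kcal/mol and the trifluoromethyl member's by +1.2 kcal/mol: the difference goes from -14.5 kcal/mol to -13.0 kcal/mol, a change of 1.5 kcal/mol.

For 570 pairs from 377 reactions of the class, the median shift of a reaction energy is 1.6 kcal/mol in size, the median change of a difference 1.1 kcal/mol; eight in ten differences change by 2.0 kcal/mol or less; for the 447 pairs that can be ranked at B3LYP-D3(BJ)/def2-SVP, the ranking at ωB97M-V/def2-TZVP is the same in 417, reversed in 1 and too close to call in 29; that count includes this pair.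

In the case of one more pair from this class, estimate the difference at ωB97M-V/def2-TZVP by the one at B3LYP-D3(BJ)/def2-SVP; eight times out of ten the two lie within 2.0 kcal/mol; of the 447 ranked pairs the ranking survives in 417; for a single reaction energy the median shift is 1.6 kcal/mol, above the difference's 1.1 kcal/mol yet under two times that; agreement between the two settings is counted; the accuracy of either level is a separate matter.

This pair's own difference changes by 1.5 kcal/mol between the two settings, within the rule's 2.0 kcal/mol; the ranking is the same both times: the trifluoromethyl member lies lower at B3LYP-D3(BJ)/def2-SVP and at ωB97M-V/def2-TZVP.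

How often such an estimate holds was counted on some computed cases of the class; for further cases it may hold less often.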